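`C[C:6]1=[C:5](F)[CH2:3][C:1](=O)[O:4][CH2:9]1>>C[C:6]([C:5](F)=[CH2:3])=[CH2:9].O=[C:1]=[O:4]`

`CCOC(=O)[C:5]1=[C:6](C)[CH2:9][O:4][C:1](=O)[CH2:3]1>>CCOC(=O)[C:5]([C:6](C)=[CH2:9])=[CH2:3].O=[C:1]=[O:4]`

One class holds both reactions shown: taken from left to right as drawn, either one is a retro-hetero-Diels-Alder loss of carbon dioxide from a 3,6-dihydro-2-pyranone to a diene.

The fluoro member and the ethoxycarbonyl member share one skeleton. On the left-hand side of each stands a single molecule, a six-membered ring that holds one oxygen atom, a carbonyl group and a carbon-carbon double bond bearing a methyl group. On the right-hand side of each stand two molecules, carbon dioxide and an open-chain diene. The bond changes are identical in both reactions. C3-C1 and C9-O4 break. C3-C5, C6-C9 and O4-C1 each rise to a double bond, and C5-C6 drops to a single bond. C1 and O4 belong to the carbon dioxide of the right-hand side, while C3, C5, C6 and C9 make up the chain of the diene. The one group that is changed stands on C5: a fluorine atom in the fluoro member, and in the ethoxycarbonyl member an ethoxycarbonyl group bound through its carbonyl carbon. In each member the group sits directly on an atom whose bonds change. On the left-hand side C5 is a ring carbon of the double bond, next to C3. On the right-hand side it is an inner carbon of the diene, with C3 as a methylene end.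

Structures are not part of the comparison: reactants and products are the gas-phase ones in both media; the reaction energies compared are electronic ones, from the single level B3LYP-D3(BJ)/def2-SVP; a reaction energy is, for both members, the difference between the separate, relaxed molecules of the two sides, left-hand side subtracted from right-hand side; reaction energies are ranked with their signs, the more negative being the lower, and not ranked at 1.0 kcal/mol or less apart. The reaction energies in the gas phase are 1.7 kcal/mol (the fluoro member) and 6.9 kcal/mol (the ethoxycarbonyl member): a difference of 5.2 kcal/mol, and the fluoro member lies lower. The fluoro member's reaction energy in a conductor-like polarizable continuum model of acetonitrile amounts to 5.0 kcal/mol, the ethoxycarbonyl member's to 10.6 kcal/mol: a difference of 5.6 kcal/mol, and the fluoro member lies lower. The difference, the ethoxycarbonyl member's reaction energy less the fluoro member's, is itself a reaction energy: that of a formal exchange, the ethoxycarbonyl member's reaction run forwards and the fluoro member's run backwards. Between the gas phase and the conductor-like model of acetonitrile the shifts in reaction energy are +3.3 kcal/mol for the fluoro member, +3.7 kcal/mol for the ethoxycarbonyl member: the difference goes from +5.2 kcal/mol to +5.6 kcal/mol, a change of 0.4 kcal/mol. In this class, where 300 pairs of 247 reactions are counted, the median sizes are 3.2 kcal/mol for the shift of a reaction energy and 0.5 kcal/mol for the change of a difference; in eight pairs out of ten the change stays at 1.0 kcal/mol or less; a lower member is named in the gas phase in 215 pairs; in the conductor-like model of acetonitrile that member stays lower in 198, gives way in 1, and the call is too close in 16; that count includes this pair. If a further pair from the class is to be judged, carry the difference in the gas phase over unchanged; eight times out of ten the difference in the conductor-like model of acetonitrile lies within 1.0 kcal/mol of that; of the 215 ranked pairs the ranking survives in 198; one reaction energy alone shifts by 3.2 kcal/mol in the median, at least double the 0.5 kcal/mol of a difference; agreement between the two settings is counted; the accuracy of the continuum model is a separate matter. Carried over unchanged, this pair's difference would be off by 0.4 kcal/mol, within the 1.0 kcal/mol allowed; the ranking is the same both times: the fluoro member lies lower in the gas phase and in the conductor-like model of acetonitrile.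

How often such an estimate holds was counted on some computed cases of the class; for further cases it may hold less often.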